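`C[C:3]1=[CH:6][C@H:4](c2ncco2)[O:1]1>>C[C:3](/[CH:6]=[CH:4]/c1ncco1)=[O:1]`

`C[C:3]1=[CH:6][C@@H:4](c2ccncc2)[O:1]1>>C[C:3](/[CH:6]=[CH:4]/c1ccncc1)=[O:1]`

Read from left to right, both reactions drawn here are of one class: each is a four-electron ring opening of a 2H-oxete.

Common to the oxazol-2-yl member and the 4-pyridyl member is the four-membered ring of the reactant, built from O1, C3, C6 and C4. C3 carries a methyl group and is joined to C6 by the ring's double bond; C6 bears one hydrogen; C4 is saturated, bears one hydrogen and closes the ring through O1. In each reaction O1-C4 breaks, and no bond forms between atoms that were unconnected in the reactant. O1-C3 rises to a double bond, C3-C6 drops to a single bond, and C6-C4 rises to a double bond. The one group that differs stands directly on C4, the carbon at which O1-C4 breaks. In the oxazol-2-yl member it is a five-membered ring holding one oxygen and one nitrogen, attached through the carbon between those two atoms. In the 4-pyridyl member it is a six-membered ring holding one nitrogen, attached through the carbon opposite that nitrogen. Each of these rings is drawn alike in reactant and product. Each product is an open-chain methyl ketone, with O1 as the carbonyl oxygen on C3 and with C6-C4 as a trans double bond that carries the group on C4.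

One set of geometries, from the gas phase, serves both media; a barrier means, for both members, the height above the reactant at its lowest located minimum; all barriers here are electronic energies from one level, B3LYP-D3(BJ)/def2-SVP; which barrier is the lower is said only for gaps over 1.0 kcal/mol. The barriers in the gas phase are 19.1 kcal/mol for the oxazol-2-yl member and 19.9 kcal/mol for the 4-pyridyl member: the two lie 0.8 kcal/mol apart, too close to call. The oxazol-2-yl member's barrier stands at 17.5 kcal/mol and the 4-pyridyl member's at 19.0 kcal/mol in a conductor-like polarizable continuum model of acetonitrile; the oxazol-2-yl member's is the lower by 1.5 kcal/mol. Set against the gas phase, the conductor-like model of acetonitrile moves the oxazol-2-yl member's barrier by -1.6 kcal/mol and the 4-pyridyl member's by -0.9 kcal/mol; the gap between the two, counted as the 4-pyridyl member's barrier less the oxazol-2-yl member's, changes from +0.8 kcal/mol to +1.5 kcal/mol, by 0.7 kcal/mol. Across 368 counted pairs of 264 reactions in this class, the same change of medium moves a barrier by 1.8 kcal/mol in the median and a pair's gap by 0.4 kcal/mol, sizes without sign; eight of ten gaps move by 0.9 kcal/mol or less; the order that is called in the gas phase, in 296 pairs, stands in the conductor-like model of acetonitrile in 287, is turned round in none and is too close to call in 9; this pair is one of those counted. For a further pair of this class, the gap in the conductor-like model of acetonitrile is usually found within 0.9 kcal/mol of the gap in the gas phase; a barrier by itself moves by 1.8 kcal/mol in the median, at least twice as far as a gap (0.4 kcal/mol); none of these numbers says how accurate the continuum model is. With 0.7 kcal/mol, the move of this pair's gap lies within the 0.9 kcal/mol that eight of ten keep; in the gas phase the two are too close to call; in the conductor-like model of acetonitrile the oxazol-2-yl member has the lower barrier.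

How often such an estimate holds was counted on some computed cases of the class; for further cases it may hold less often.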